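Notes on this one. Bonds first, in `COC(=O)O[C:9]1=[CH:2][C@H:7](c2ccccc2)[N:5]=[N:6][CH2:4]1>>COC(=O)O[C:9](/[CH:2]=[CH:7]\c1ccccc1)=[CH2:4].[N:5]#[N:6]`: C7-N5 and C4-N6 have to break, and the drawn step makes no new bond between atoms that were apart. The reactant `COC(=O)O[C:9]1=[CH:2][C@H:7](c2ccccc2)[N:5]=[N:6][CH2:4]1` is a six-membered ring running C9, C2, C7, N5, N6, C4 and back to C9. C7 carries the phenyl ring and one hydrogen, C4 is a methylene, and C9 carries the carbonate group through its oxygen. C9 and C2 share the carbon-carbon double bond of the ring, and N5 and N6 share the other double bond. With both carbon-nitrogen bonds gone, N5 and N6 leave as `N#N`. That leaves a chain of four carbons, C4, C9, C2, C7, whose bonds have to rearrange. C2-C9 drops to a single bond. C7-C2 rises to a double bond. C9-C4 rises to a double bond. What stays is the diene `[CH2:4]=[C:9](/[CH:2]=[CH:7]\c1ccccc1)OC(=O)OC`, with C4 as its methylene end and the phenyl ring on C7. The step drawn here, read from left to right, is a retro-Diels-Alder loss of dinitrogen from a 3,6-dihydropyridazine to a diene.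

The structures of the saddle point and of the minima on both sides come from optimisation at B3LYP-D3(BJ)/def2-SVP. The single points at B3LYP/def2-SVP and ωB97X-D/def2-SVP use those same structures. What is open for this saddle point? How high is the barrier to pushing dinitrogen out of this ring? How far apart do the three levels put that barrier? And what does each one give for the whole step? The convention for everything below: the level is B3LYP-D3(BJ)/def2-SVP in the gas phase and the energies are given in electronic energy, unless something else is named; a barrier is counted from the reactant at its lowest located minimum.

Shifts before barriers, one single-point level at a time. Set against B3LYP-D3(BJ)/def2-SVP, B3LYP/def2-SVP//B3LYP-D3(BJ)/def2-SVP moves the barrier, counted from the reactant at its lowest located minimum, by 0.1 kcal/mol, which counts as about the same, both in electronic energy in the gas phase. Now the other single point. Set against B3LYP-D3(BJ)/def2-SVP, ωB97X-D/def2-SVP//B3LYP-D3(BJ)/def2-SVP raises the barrier, counted from the reactant at its lowest located minimum, by 6.4 kcal/mol, both in electronic energy in the gas phase.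

Now the barriers themselves, the geometry's own level at the head. Keeping the structures of the saddle point and of the minima on both sides as B3LYP-D3(BJ)/def2-SVP gave them, the barrier in electronic energy above the reactant at its lowest located minimum in the gas phase is 9.9 kcal/mol at B3LYP-D3(BJ)/def2-SVP, 10.0 kcal/mol at B3LYP/def2-SVP and 16.3 kcal/mol at ωB97X-D/def2-SVP.

Last, the whole step, from the ring to its two products. The step comes with a reaction energy of -32.3 kcal/mol in electronic energy between the separate, relaxed molecules of the two sides at B3LYP-D3(BJ)/def2-SVP in the gas phase. Next stands a reaction energy of -35.1 kcal/mol in electronic energy between the separate, relaxed molecules of the two sides at B3LYP/def2-SVP//B3LYP-D3(BJ)/def2-SVP in the gas phase. The third entry in my notes is a reaction energy of -29.3 kcal/mol in electronic energy between the separate, relaxed molecules of the two sides at ωB97X-D/def2-SVP//B3LYP-D3(BJ)/def2-SVP in the gas phase. Outside that comparison, ωB97M-V/def2-TZVP, which benchmarks usually find more accurate, gives this step a barrier of 14.1 kcal/mol and a reaction energy of -36.2 kcal/mol on the same geometries.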